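Question: for the step `Clc1ccccc1[N:4]=[N+:3]=[N-:5].CS(=O)(=O)[C:2]#[N:7]>>CS(=O)(=O)[c:2]1[n:4](-c2ccccc2Cl)[n:3][n:5][n:7]1`, which bonds are new, which are gone, and what is its reaction energy between the two sides?

A phenyl ring sits on N4 of the azide `[N-:5]=[N+:3]=[N:4]c1ccccc1Cl`, with a chlorine on the ring carbon ortho to N4, and a methylsulfonyl group sits on C2 of methanesulfonyl cyanide `CS(=O)(=O)[C:2]#[N:7]`. N7 is the bare end of the cyano group and N5 the bare end of the azide chain, with N3 in the middle of that chain. As drawn, N3 carries a formal plus charge and N5 a formal minus charge.

As drawn, from left to right, this step is a 1,3-dipolar cycloaddition of an organic azide to a cyano group.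

The product `CS(=O)(=O)[c:2]1[n:7][n:5][n:3][n:4]1-c1ccccc1Cl` is one molecule, a tetrazole. Its ring holds one carbon and four nitrogens, five atoms in all. Two bonds form, N4-C2 and N5-N7. The new N4-C2 bond joins the substituted nitrogen of the azide to the cyano carbon, and the new N5-N7 bond joins the two bare ends. The ring closed by these bonds runs C2, N4, N3, N5, N7 and back to C2. No atom leaves either molecule. The triple bond C2-N7 is gone, and the two atoms now share a ring bond. The drawn double bond N3-N4 is gone as well, and the product is drawn with no formal charges. The methylsulfonyl group on C2 and the chlorophenyl group on N4 now stand on adjacent ring atoms.

Both reaction energies are taken between the separate, relaxed molecules of the two sides, the reactant side's energy being taken off the product side's; geometries, harmonic frequencies and energies are all computed at B3LYP-D3(BJ)/def2-SVP in the gas phase; the class is one in which two molecules become one; each species counts as an ideal gas at 1 atm, 298.15 K; what is called the entropy term is minus the temperature times the change of entropy: plus where entropy is lost, minus where it is gained. This step's reaction energy: -38.3 kcal/mol in electronic energy, -20.6 kcal/mol in free energy; the correction is +17.7 kcal/mol. The entropy term alone comes to +14.9 kcal/mol: the product is one molecule where two moved and turned freely, and that motion is now vibration; the remaining +2.8 kcal/mol of the correction comes from zero-point energy and thermal enthalpy. Taking every class together, over 30,148 computed steps in which two molecules become one, none larger than 28 non-hydrogen atoms, the correction has a median of +18.1 kcal/mol, and four in five lie between +16.0 kcal/mol and +19.8 kcal/mol; a step of an unknown class can go by the rule by the count of molecules: add 18.1 kcal/mol to its electronic reaction energy, with a margin of 2.1 kcal/mol. That count is mostly of cycloadditions, though, and a whole class of any kind can lie outside its margin, often at about 15 kcal/mol. For the 31 steps counted in this class alone the correction has a median of +17.5 kcal/mol and spans +16.9 kcal/mol to +18.2 kcal/mol in four cases of five; this step's own correction lies inside that range. For a further step of the class: add 17.5 kcal/mol to its electronic reaction energy to obtain the one in free energy; margin 0.7 kcal/mol, that range's farthest reach from its median, which covers at least four in five of the counted steps; what the margin covers is the correction's spread, not the error of a reaction energy. Here the rule by the count of molecules yields -20.2 kcal/mol and the calculation -20.6 kcal/mol: a gap of 0.4 kcal/mol, inside that rule's margin of 2.1 kcal/mol. By the class's rule the estimate is -38.3 kcal/mol plus 17.5 kcal/mol, or -20.8 kcal/mol: a gap of 0.2 kcal/mol to the computed -20.6 kcal/mol, inside that rule's margin of 0.7 kcal/mol; the nearer estimate is the class's.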